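`CO/[CH:9]=[CH:1]/[CH:3]=[CH:8]/C.N#C[CH:7]=[CH2:6]`

Start with the ring in which the bonds change. At the saddle point the reacting atoms C9, C1, C3, C8, C6 and C7 form a ring of six atoms, and the approach is exo. The diene `C/[CH:8]=[CH:3]/[CH:1]=[CH:9]/OC` brings C9, C1, C3 and C8. C9 carries the methoxy group and C8 a methyl group. The alkene `[CH2:6]=[CH:7]C#N` brings C6, a methylene end, and C7, which carries the cyano group. The whole step reads `CO/[CH:9]=[CH:1]/[CH:3]=[CH:8]/C.N#C[CH:7]=[CH2:6]>>CO[C@@H:9]1[CH:1]=[CH:3][C@H:8](C)[CH2:6][C@H:7]1C#N`.

What has to happen in that ring? C8-C6 forms and C9-C7 forms. C3-C1 rises to a double bond. C8-C3 drops to a single bond, C1-C9 drops to a single bond, and C6-C7 drops to a single bond. The product `CO[C@@H]1C=C[C@H](C)C[C@H]1C#N` holds a cyclohexene with methoxy, cyano and methyl groups on three of its carbons.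

The drawing says nothing about height. How high is the saddle point above the two reactants, and how does that number depend on the level that is asked? Before any energy its terms must be fixed: barriers are counted from the separated molecules; unless something else is named they are given in electronic energy, in the gas phase, at B3LYP-D3(BJ)/def2-SVP. That level is also the one at which the saddle point and the minima on both sides were optimised; each other level is a single point on those structures.

What does the geometry's own level give? The climb comes out as a barrier in electronic energy above the separated molecules at B3LYP-D3(BJ)/def2-SVP in the gas phase that comes to 10.2 kcal/mol. And the others, name by name? One single point yields a barrier in electronic energy above the separated molecules at B3LYP/6-31G(d)//B3LYP-D3(BJ)/def2-SVP in the gas phase that comes to 18.8 kcal/mol. Next comes a barrier in electronic energy above the separated molecules at M06-2X/6-31G(d)//B3LYP-D3(BJ)/def2-SVP in the gas phase that comes to 13.4 kcal/mol. With the other basis set the result is a barrier in electronic energy above the separated molecules at M06-2X/6-311+G(d,p)//B3LYP-D3(BJ)/def2-SVP in the gas phase that comes to 14.5 kcal/mol. The remaining level returns a barrier in electronic energy above the separated molecules at PBE0-D3(BJ)/def2-SVP//B3LYP-D3(BJ)/def2-SVP in the gas phase that comes to 8.2 kcal/mol.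

What of the energy of the whole step? The geometry's own level has a reaction energy of -38.6 kcal/mol in electronic energy between the separate, relaxed molecules of the two sides at B3LYP-D3(BJ)/def2-SVP in the gas phase. The single points supply a reaction energy of -30.0 kcal/mol in electronic energy between the separate, relaxed molecules of the two sides at B3LYP/6-31G(d)//B3LYP-D3(BJ)/def2-SVP in the gas phase, then a reaction energy of -45.3 kcal/mol in electronic energy between the separate, relaxed molecules of the two sides at M06-2X/6-31G(d)//B3LYP-D3(BJ)/def2-SVP in the gas phase. Beside these stand a reaction energy of -42.4 kcal/mol in electronic energy between the separate, relaxed molecules of the two sides at M06-2X/6-311+G(d,p)//B3LYP-D3(BJ)/def2-SVP in the gas phase and a reaction energy of -47.9 kcal/mol in electronic energy between the separate, relaxed molecules of the two sides at PBE0-D3(BJ)/def2-SVP//B3LYP-D3(BJ)/def2-SVP in the gas phase.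

How far does each barrier stand from that of the geometry's own level? Set against B3LYP-D3(BJ)/def2-SVP, B3LYP/6-31G(d)//B3LYP-D3(BJ)/def2-SVP raises the barrier, counted from the separated molecules, by 8.7 kcal/mol, both in electronic energy in the gas phase. Set against B3LYP-D3(BJ)/def2-SVP, M06-2X/6-31G(d)//B3LYP-D3(BJ)/def2-SVP raises the barrier, counted from the separated molecules, by 3.2 kcal/mol, both in electronic energy in the gas phase. Set against B3LYP-D3(BJ)/def2-SVP, M06-2X/6-311+G(d,p)//B3LYP-D3(BJ)/def2-SVP raises the barrier, counted from the separated molecules, by 4.4 kcal/mol, both in electronic energy in the gas phase. Set against B3LYP-D3(BJ)/def2-SVP, PBE0-D3(BJ)/def2-SVP//B3LYP-D3(BJ)/def2-SVP lowers the barrier, counted from the separated molecules, by 2.0 kcal/mol, both in electronic energy in the gas phase.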